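`O=[c:4]1[o:6][c:7](-c2ccc(Cl)cc2)[n:3][s:8]1>>O=[C:4]=[O:6].Clc1ccc([C:7]#[N+:3][S-:8])cc1`

`O=[N+]([O-])c1cccc(-[c:7]2[o:6][c:4](=O)[s:8][n:3]2)c1>>O=[C:4]=[O:6].O=[N+]([O-])c1cccc([C:7]#[N+:3][S-:8])c1`

As drawn, from left to right, either reaction is a loss of carbon dioxide from a 1,3,4-oxathiazol-2-one to a nitrile sulfide.

The single change between the two structures is the group on C7: the 4-chlorophenyl member carries a phenyl ring with chlorine at the para position, and the 3-nitrophenyl member carries a phenyl ring with a nitro group at a meta position. Each reactant is built on a five-membered ring of two carbons, one oxygen, one nitrogen and one sulfur, with a carbonyl group outside the ring and one substituted phenyl ring. Going round the ring, C4 bears the carbonyl oxygen and is bonded to O6 and S8; O6 is bonded to C7, C7 to N3, and N3 to S8.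

In both members, two bonds break, C7-O6 and S8-C4, and the ring opens into two fragments. C4-O6 rises to a double bond. The varied group stands directly on C7, an atom that loses a bond, while the chlorine and the nitro group themselves sit further off on the phenyl ring. One product, made up of C4, O6 and the carbonyl oxygen, is carbon dioxide in both members. The other is an open chain of C7, N3 and S8, with a triple bond from C7 to N3, a formal positive charge on N3 and a formal negative charge on S8. This nitrile sulfide keeps the substituted phenyl ring of its member on C7.

The zero of both barriers is the reactant at its lowest located minimum; all barriers here are electronic energies from one level, B3LYP-D3(BJ)/def2-SVP; the energies in both media rest on the geometries optimised in the gas phase; at 1.0 kcal/mol or less a gap counts as too close to call.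

In the gas phase the calculation gives 34.2 kcal/mol for the 4-chlorophenyl member and 35.2 kcal/mol for the 3-nitrophenyl member; with 1.0 kcal/mol between the two, the barriers are too close to call.

In a conductor-like polarizable continuum model of acetonitrile, the 4-chlorophenyl member has a barrier of 33.1 kcal/mol and the 3-nitrophenyl member one of 34.5 kcal/mol; the gap is 1.4 kcal/mol, and the lower barrier is the 4-chlorophenyl member's.

The change from the gas phase to the conductor-like model of acetonitrile moves the 4-chlorophenyl member's barrier by -1.1 kcal/mol and the 3-nitrophenyl member's by -0.7 kcal/mol; taken as the 3-nitrophenyl member's barrier less the 4-chlorophenyl member's, the gap is +1.0 kcal/mol in the gas phase and +1.4 kcal/mol in the conductor-like model of acetonitrile, a move of 0.4 kcal/mol.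

Across 189 counted pairs of 157 reactions in this class, by size, the median move is 1.1 kcal/mol for a barrier and 0.5 kcal/mol for a gap, and eight gaps of ten move by 1.3 kcal/mol or less; of the 73 pairs whose gap is called in the gas phase, the order in the conductor-like model of acetonitrile is the same in 51, the reverse in none and too close to call in 22; the count takes in this pair too.

When a further pair of the class is taken up, the gap in the gas phase stands for the gap in the conductor-like model of acetonitrile, give or take 1.3 kcal/mol in eight cases of ten; the barriers themselves move at least twice as far: 1.1 kcal/mol in the median against 0.5 kcal/mol; what is counted is what the change of medium does to a pair's gap, not the error of the continuum model.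

With 0.4 kcal/mol, the move of this pair's gap lies within the allowance of 1.3 kcal/mol; too close to call in the gas phase, the pair's order is called in the conductor-like model of acetonitrile: the 4-chlorophenyl member has the lower barrier.

How often such an estimate holds was counted on some computed cases of the class; for further cases it may hold less often.

On the same geometries the more reliable ωB97M-V/def2-TZVP gives gas-phase barriers of 42.0 kcal/mol for the 4-chlorophenyl member and 43.3 kcal/mol for the 3-nitrophenyl member.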